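Which bonds have to change in `N#CC[C:8](CC#N)=[N+:5]([O-])[O-].FC[CH:2]=[O:1]>>N#CC[C:8](CC#N)([N+:5](=O)[O-])[C@H:2](CF)[O-:1]`? No bond breaks outright as drawn: C8-C2 forms, while C8-N5 drops to a single bond, C2-O1 drops to a single bond and the bond from N5 to one of its oxygens rises to a double bond.

The step drawn here, read from left to right, is an addition of a nitronate to an aldehyde, the carbon-carbon step of the Henry reaction. Partner A is `N#CC[C:8](CC#N)=[N+:5]([O-])[O-]`, which bears N5 and C8, and partner B is `[O:1]=[CH:2]CF`, which bears O1 and C2. On partner A, C8 carries two cyanomethyl arms besides N5, and N5 carries two oxygens. On partner B, C2 carries a hydrogen and a fluoromethyl group besides O1. As drawn, partner A carries a net negative charge and partner B is neutral. That is all the drawing offers, and it leaves the course of the step open.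

How close do C8 and C2 stand at the saddle point, and is it a true saddle point? The optimised structure has C8-C2 measuring 1.97 Å at the transition state and a single imaginary frequency of 342i cm-1. A distance needs a yardstick, and the calculation supplies C8-C2 measuring 1.66 Å at the product end of the path.

A length alone leaves open how the bonding has changed, so bond orders are needed as well. The charges are IAO charges and the bond orders are of Wiberg's kind, in the IAO basis, at B3LYP-D3(BJ)/ma-def2-SVP (with p functions on hydrogen). The calculation has C8-C2 with a bond order of 0.50 at the transition state, C8-N5 with a bond order of 1.07 and C2-O1 with a bond order of 1.44. What does that mean for the new bond on its way from nothing to its final value? Here, C8-C2 has made 60% of its change in bond order. Where, then, does the saddle point lie between the two ends, and does the path pause anywhere? The saddle point is late, and along the path the bonds change in one stage.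

Which partner gives electrons, and does the other receive them? At this point, partner A has given up 0.46 e of charge at the transition state, and partner B has taken up 0.46 e of charge at the transition state.

Energies are the remaining unknowns. Energies are given in free energy (harmonic, 1 M) at ωB97M-V/def2-TZVP//B3LYP-D3(BJ)/ma-def2-SVP (with p functions on hydrogen) in a conductor-like polarizable continuum model of dimethyl sulfoxide and a barrier is counted from the complex of the two partners, unless something else is named; the geometries were optimised in that medium too. What does it cost to bend each partner into its shape at the saddle point? The electronic distortion energy of partner B at B3LYP-D3(BJ)/ma-def2-SVP (with p functions on hydrogen) in a conductor-like polarizable continuum model of dimethyl sulfoxide, 16.4 kcal/mol, is larger than that of partner A, 9.1 kcal/mol. Against that cost stands an electronic interaction energy of -25.0 kcal/mol between the two distorted partners at the transition state at B3LYP-D3(BJ)/ma-def2-SVP (with p functions on hydrogen) in a conductor-like polarizable continuum model of dimethyl sulfoxide.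

How high is the climb itself? The calculation gives a barrier that comes to 8.6 kcal/mol above the complex of the two partners, in free energy (harmonic, 1 M) at ωB97M-V/def2-TZVP//B3LYP-D3(BJ)/ma-def2-SVP (with p functions on hydrogen) in a conductor-like polarizable continuum model of dimethyl sulfoxide. And where does the step end? The path closes with a 5.1 kcal/mol reaction energy between the minima at the two ends of the path, in free energy (harmonic, 1 M) at ωB97M-V/def2-TZVP//B3LYP-D3(BJ)/ma-def2-SVP (with p functions on hydrogen) in a conductor-like polarizable continuum model of dimethyl sulfoxide.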